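Look at the reaction as drawn, `CC(C)OC[C:2]#[CH:3].C[S:9][OH:5]>>CC(C)OC/[CH:2]=[CH:3]/[S@@:9](C)=[O:5]`. On the left, C3 is the end of a triple bond and carries one hydrogen, while C2 carries a methylene group that leads to an ether oxygen with its isopropyl group. In the partner, S9 holds a methyl group and O5, and O5 holds H5. What has to change? C3-S9 forms, C2-H5 forms and O5-H5 breaks, while C2-C3 is drawn triple on the left and double on the right, and O5-S9 goes from single to double. The step drawn here, read from left to right, is a syn addition of a sulfenic acid to an alkyne over five centres, giving the vinyl sulfoxide.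

You want to know two things. How high is the barrier of this step, and how far does that number differ from one level to another? The saddle point and the minima on both sides were optimised at B3LYP-D3(BJ)/def2-SVP, and every other level here is a single point on those geometries. Barriers are counted from the separated molecules; unless something else is named they are given in electronic energy, in the gas phase, at B3LYP-D3(BJ)/def2-SVP. For this step you get a barrier in electronic energy above the separated molecules at B3LYP-D3(BJ)/def2-SVP in the gas phase that comes to 7.5 kcal/mol. Alongside it stands a -28.2 kcal/mol reaction energy in electronic energy between the separate, relaxed molecules of the two sides at B3LYP-D3(BJ)/def2-SVP in the gas phase.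

Which levels change the basis set alone? There are two, and the first is B3LYP-D3(BJ)/6-31G(d). Here you find a barrier in electronic energy above the separated molecules at B3LYP-D3(BJ)/6-31G(d)//B3LYP-D3(BJ)/def2-SVP in the gas phase that comes to 8.1 kcal/mol. The reaction comes out with a -32.8 kcal/mol reaction energy in electronic energy between the separate, relaxed molecules of the two sides at B3LYP-D3(BJ)/6-31G(d)//B3LYP-D3(BJ)/def2-SVP in the gas phase. Set against B3LYP-D3(BJ)/def2-SVP, B3LYP-D3(BJ)/6-31G(d)//B3LYP-D3(BJ)/def2-SVP moves the barrier, counted from the separated molecules, by 0.6 kcal/mol, which counts as about the same, both in electronic energy in the gas phase.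

The second is B3LYP-D3(BJ)/def2-TZVP. This single point gives a barrier in electronic energy above the separated molecules at B3LYP-D3(BJ)/def2-TZVP//B3LYP-D3(BJ)/def2-SVP in the gas phase that comes to 9.9 kcal/mol. For the reaction you read a -34.6 kcal/mol reaction energy in electronic energy between the separate, relaxed molecules of the two sides at B3LYP-D3(BJ)/def2-TZVP//B3LYP-D3(BJ)/def2-SVP in the gas phase. Set against B3LYP-D3(BJ)/def2-SVP, B3LYP-D3(BJ)/def2-TZVP//B3LYP-D3(BJ)/def2-SVP raises the barrier, counted from the separated molecules, by 2.4 kcal/mol, both in electronic energy in the gas phase.

Now take the three levels with a different functional, beginning with M06-2X/def2-TZVP. The calculation has a barrier in electronic energy above the separated molecules at M06-2X/def2-TZVP//B3LYP-D3(BJ)/def2-SVP in the gas phase that comes to 14.1 kcal/mol. Beside it you have a -30.5 kcal/mol reaction energy in electronic energy between the separate, relaxed molecules of the two sides at M06-2X/def2-TZVP//B3LYP-D3(BJ)/def2-SVP in the gas phase. Set against B3LYP-D3(BJ)/def2-SVP, M06-2X/def2-TZVP//B3LYP-D3(BJ)/def2-SVP raises the barrier, counted from the separated molecules, by 6.6 kcal/mol, both in electronic energy in the gas phase.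

What about PBE0-D3(BJ)/def2-TZVP? You find a barrier in electronic energy above the separated molecules at PBE0-D3(BJ)/def2-TZVP//B3LYP-D3(BJ)/def2-SVP in the gas phase that comes to 6.0 kcal/mol. With it comes a -40.0 kcal/mol reaction energy in electronic energy between the separate, relaxed molecules of the two sides at PBE0-D3(BJ)/def2-TZVP//B3LYP-D3(BJ)/def2-SVP in the gas phase. Set against B3LYP-D3(BJ)/def2-SVP, PBE0-D3(BJ)/def2-TZVP//B3LYP-D3(BJ)/def2-SVP lowers the barrier, counted from the separated molecules, by 1.5 kcal/mol, both in electronic energy in the gas phase.

That leaves ωB97M-V/def2-TZVP. Its single point yields a barrier in electronic energy above the separated molecules at ωB97M-V/def2-TZVP//B3LYP-D3(BJ)/def2-SVP in the gas phase that comes to 13.6 kcal/mol. The reaction carries a -33.2 kcal/mol reaction energy in electronic energy between the separate, relaxed molecules of the two sides at ωB97M-V/def2-TZVP//B3LYP-D3(BJ)/def2-SVP in the gas phase. Set against B3LYP-D3(BJ)/def2-SVP, ωB97M-V/def2-TZVP//B3LYP-D3(BJ)/def2-SVP raises the barrier, counted from the separated molecules, by 6.1 kcal/mol, both in electronic energy in the gas phase.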